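`C[C:7](C)=[CH2:9].C[N:5]([OH:4])[O:6]N`

The bonds of this step change in a ring of six reacting atoms at the saddle point: H4, O4, N5, O6, C7 and C9, in that order around the ring. The reactants are `[CH2:9]=[C:7](C)C`, whose double bond joins C7, the carbon with two methyl groups, to the methylene end C9, and `C[N:5]([OH:4])[O:6]N`, in which N5 bears a methyl group, the hydroxyl oxygen O4 and the oxygen O6, and O6 carries an amino group. Two bonds form in this step: C9-H4 and C7-O6. Two bonds break: H4-O4 and O6-N5. N5-O4 rises to a double bond, and C7-C9 drops to a single bond. H4 passes from O4 to C9, and O6 with its amino group passes from N5 to C7. The products are `C[N:5]=[O:4]`, which keeps N5 and O4, and `C[C:7](C)([CH3:9])[O:6]N`, in which C7 carries three methyl groups and O6.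

The saddle point and the minima on both sides were optimised at B3LYP-D3(BJ)/def2-SVP. The other levels are B3LYP/def2-SVP, M06-2X/def2-TZVP and ωB97M-V/def2-TZVP, each a single point on those geometries. The structures stay as they are, and only the energy is evaluated anew. What energy separates this saddle point from the separated molecules? What value does that barrier take at each of the other levels? And what energy lies between the two sides of the reaction?

What follows is electronic energy at B3LYP-D3(BJ)/def2-SVP in the gas phase wherever nothing else is named, with each barrier counted from the separated molecules. The step has a barrier in electronic energy above the separated molecules at B3LYP-D3(BJ)/def2-SVP in the gas phase that comes to 23.8 kcal/mol. The first of the single points yields a barrier in electronic energy above the separated molecules at B3LYP/def2-SVP//B3LYP-D3(BJ)/def2-SVP in the gas phase that comes to 31.4 kcal/mol. Next in line comes a barrier in electronic energy above the separated molecules at M06-2X/def2-TZVP//B3LYP-D3(BJ)/def2-SVP in the gas phase that comes to 42.7 kcal/mol. The last level brings a barrier in electronic energy above the separated molecules at ωB97M-V/def2-TZVP//B3LYP-D3(BJ)/def2-SVP in the gas phase that comes to 39.0 kcal/mol.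

Now the two sides of the reaction, `C=C(C)C` with `CN(O)ON` on the one hand and `CN=O` with `CC(C)(C)ON` on the other. The calculation gives a reaction energy of -22.0 kcal/mol in electronic energy between the separate, relaxed molecules of the two sides at B3LYP-D3(BJ)/def2-SVP in the gas phase. The first of the single points yields a reaction energy of -20.5 kcal/mol in electronic energy between the separate, relaxed molecules of the two sides at B3LYP/def2-SVP//B3LYP-D3(BJ)/def2-SVP in the gas phase. Next in line comes a reaction energy of -20.9 kcal/mol in electronic energy between the separate, relaxed molecules of the two sides at M06-2X/def2-TZVP//B3LYP-D3(BJ)/def2-SVP in the gas phase. The last level brings a reaction energy of -21.8 kcal/mol in electronic energy between the separate, relaxed molecules of the two sides at ωB97M-V/def2-TZVP//B3LYP-D3(BJ)/def2-SVP in the gas phase.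

How large is each shift of the barrier, taken against the level of the optimisation? The dispersion term has an entry of its own: at B3LYP-D3(BJ)/def2-SVP, in electronic energy, the D3(BJ) dispersion term lowers the barrier, counted from the separated molecules, by 7.6 kcal/mol. For the next level, in electronic energy in the gas phase, the change from B3LYP-D3(BJ)/def2-SVP to M06-2X/def2-TZVP//B3LYP-D3(BJ)/def2-SVP raises the barrier, counted from the separated molecules, by 18.9 kcal/mol. For the last of the single points, in electronic energy in the gas phase, the change from B3LYP-D3(BJ)/def2-SVP to ωB97M-V/def2-TZVP//B3LYP-D3(BJ)/def2-SVP raises the barrier, counted from the separated molecules, by 15.2 kcal/mol.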